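How high is the barrier of the step `CO[C:6]1=[CH:4][C@H:1](OC(F)(F)F)[C:2]1=O>>CO[C:6](/[CH:4]=[CH:1]/OC(F)(F)F)=[C:2]=O`, where does it stand among the steps of its class, and what is to be allowed for on a next step of that class? In the reactant `CO[C:6]1=[CH:4][C@H:1](OC(F)(F)F)[C:2]1=O`, a methoxy group sits on C6, and a trifluoromethoxy group sits through its oxygen on C1, next to the carbonyl carbon C2. As drawn, from left to right, this step is an electrocyclic ring opening of a cyclobutenone to a vinylketene.

The reactant is a ring of four carbon atoms, which runs from C6 to C4, on to C1, on to C2 and back to C6. C6 and C4 are joined by the double bond of the ring, and C4 bears one hydrogen. C1 bears one hydrogen beside the trifluoromethoxy group and is the one stereocentre of the molecule. C2 bears the carbonyl oxygen and is bonded to both C1 and C6.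

The ring opens at one place: C2-C1 breaks. It is the one bond that breaks, and no bond forms between atoms that were apart. C2-C6 rises to a double bond, C4-C1 rises to a double bond, and C6-C4 drops to a single bond. The methoxy group and the trifluoromethoxy group stay on their carbons. The product `CO[C:6](=[C:2]=O)/[CH:4]=[CH:1]/OC(F)(F)F` is an open chain. New in it is the ketene unit, in which C2 bears its oxygen and a double bond to C6, and new is the trans double bond C4-C1, which leaves C1 with its hydrogen and the trifluoromethoxy group.

Geometries from B3LYP-D3(BJ)/def2-SVP; on them electronic energies in the gas phase, barriers from the reactant at its lowest located minimum. 30.4 kcal/mol at M06-2X/def2-TZVP, 31.1 kcal/mol at ωB97M-V/def2-TZVP: this step's barrier moves by +0.7 kcal/mol between the two. For that change the class's median is +0.8 kcal/mol over 578 steps computed alike; eight of ten lie between +0.4 kcal/mol and +1.2 kcal/mol; this step lies inside that span. Add the class's median to a barrier at M06-2X/def2-TZVP: in eight of ten or more of these steps the sum lay within 0.4 kcal/mol of the barrier at ωB97M-V/def2-TZVP; on a next step of the class allow for as much. On this step itself 30.4 kcal/mol with the median added gives 31.2 kcal/mol, 0.1 kcal/mol from the 31.1 kcal/mol at ωB97M-V/def2-TZVP: within that allowance.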